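Which bonds change when this pyrone meets this alkene, and how high is the barrier?

Take it from the groups on the reacting atoms, as drawn in the whole reaction: `COC(=O)[c:3]1c(=O)o[cH:9][cH:2][cH:4]1.C[C:8](C=O)=[CH2:5]>>COC(=O)[C@:3]12C(=O)O[C@H:9]([CH:2]=[CH:4]1)[CH2:5][C@:8]2(C)C=O`. As drawn, from left to right, this step is a Diels-Alder reaction of a 2-pyrone with an alkene.

The pyrone `COC(=O)[c:3]1[cH:4][cH:2][cH:9]oc1=O` is a six-membered ring of five carbons and one oxygen. C3 carries the methyl ester group and stands next to the ring carbonyl carbon, which is joined to the ring oxygen. That oxygen is bonded to C9, and C9, C2 and C4 each bear one hydrogen and lead round the ring back to C3. The two ends of the diene unit therefore differ: C3 holds a carbon substituent and no hydrogen, while C9 holds a hydrogen and the ring oxygen. In the drawn form with alternating bonds, C3-C4 and C2-C9 are the double bonds, and C4-C2 is the single bond between them.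

The alkene `[CH2:5]=[C:8](C)C=O` has its double bond between C8 and C5. C8 carries a methyl group and an aldehyde group, and C5 is a methylene end with two hydrogens.

Two bonds form: C3-C8 joins the ester-bearing ring carbon to the substituted alkene carbon, and C9-C5 joins the oxygen-bearing ring carbon to the methylene end. In the ring, C3-C4 drops to a single bond, C2-C9 drops to a single bond, and C4-C2 rises to a double bond. In the alkene, C8-C5 drops to a single bond. No bond breaks.

The product `COC(=O)[C@:3]12[CH:4]=[CH:2][C@H:9]([CH2:5][C@:8]1(C)C=O)OC2=O` holds a new six-membered ring of carbons, spanned by a bridge of the old ring's carbonyl carbon and oxygen. C3 and C8 are now neighbours that each bear four carbon substituents, C9 keeps its hydrogen and its oxygen, and C5 keeps its two hydrogens.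

Counted from the separated molecules; in this class two molecules meet at the saddle point; all at B3LYP-D3(BJ)/def2-SVP, geometries and harmonic frequencies too, as ideal gases at 298.15 K and 1 atm each. From electronic to Gibbs free energy a barrier adds three changes: zero-point energy, thermal enthalpy, and entropy times minus the temperature. A correction of +15.9 kcal/mol leads from 10.7 kcal/mol in electronic energy to 26.6 kcal/mol in free energy. By itself the entropy term is +15.1 kcal/mol: two molecules that moved freely are one unit at the saddle point, and that motion is now vibration. Over 34 counted reactions of the class: a median of +15.5 kcal/mol, +14.8 kcal/mol to +16.1 kcal/mol for four in five; here it lies inside that range. What to try on a further reaction of the class: add 15.5 kcal/mol, allow a margin of 0.7 kcal/mol; at least four cases in five stayed inside that. Here: 26.2 kcal/mol by the sum, 26.6 kcal/mol by the calculation: 0.4 kcal/mol apart, inside the margin.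

How often such an estimate holds was counted on some computed cases of the class; for further cases it may hold less often.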